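On the left of the arrow stand two neutral molecules, and on the right stand two ions: `c1cc(OC)ccc1Cn1c2c[c:6](nc(-c3occc3)c2cc1)[Cl:2].C[NH:1]C>>n1(Cc2ccc(OC)cc2)ccc2c1c[c:6]([NH+:1](C)C)nc2-c1ccco1.[Cl-:2]`. The forecaster reasoned that this separation of charge would be poorly rewarded in the gas phase. It expected the transition state to draw its stabilisation mainly from electrostatic attraction within the developing ion pair.

The step is an attack by a neutral amine at a heteroaryl carbon that carries chlorine.

The substrate carries chlorine on C6, and one neighbour of C6 is a ring nitrogen. The dimethylamine brings N1, which bears one hydrogen and two methyl groups. C6-N1 forms and C6-Cl2 breaks. In the product N1 stands on C6 with its hydrogen and both methyl groups, and chloride is a separate ion.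

The forecaster reasoned that the ring nitrogen beside C6 would give only modest help by accepting negative charge. It thought that the fused pyrrole nitrogen would donate electron density into the pyridine ring. It reasoned that the para-methoxybenzyl group on that nitrogen would do nothing to offset this. The forecaster judged that the furan ring would give slight help at best. The forecaster concluded that C6 would be a rather unreactive electrophile. The forecaster pictured one concerted step in which nitrogen would add while chloride would leave. The forecaster assumed that joining two molecules into one would add a further free energy cost to the electronic barrier. The forecaster reasoned that an unfavourable ion pair on the product side would make the transition state late. The forecaster expected C6-N1 to be nearly formed at that point. It expected C6-Cl2 to be strongly stretched, with much of the negative charge on chlorine.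

Now for the height of the step. OrbMol v2 (a neural network potential) yielded both energies and geometries. For the energies, gas-phase free energy (1 atm, 298 K, Grimme's treatment of low modes) is meant, measured from the separate molecules. For this step the calculation arrives at a barrier of 40.0 kcal/mol. The blind guess of 44.0 kcal/mol for the barrier lies 4.0 kcal/mol over the calculated value. A single initial conformer lies behind the barrier.

Next come the two molecules and the two bonds. The charges and the Wiberg bond orders are those of GFN2-xTB. Between the two molecules, the substrate has taken up electron density at the saddle point, and the dimethylamine has given up electron density at the saddle point.

The saddle point has C6-N1 measuring 1.80 Å at the saddle point, beside a C6-N1 bond order of 0.51. The guess of 1.62 Å for C6-N1 is 0.18 Å shorter than the calculated value. The product shows C6-N1 of length 1.47 Å in the path's last minimum.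

Now the carbon-chlorine bond. The reactant has a C6-Cl2 distance of 1.75 Å at the reactant end of the path. The optimised saddle point shows C6-Cl2 of length 2.01 Å at the transition state, beside a C6-Cl2 bond order of 0.66. The forecast of 2.40 Å for C6-Cl2 is 0.39 Å longer than the calculated value. The potential imitates ωB97M-V with def2-TZVPD. To agree with DFT on like steps, the energy of the saddle point was lowered by three tenths of a kcal/mol.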